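`N[NH:4][N:2]1N[CH:6]1[CH:9]=[O:3]`

Two bonds have to break and one has to form: N4-H4 breaks, C6-N2 breaks, and O3-H4 forms. In the reactant `N[NH:4][N:2]1N[CH:6]1[CH:9]=[O:3]` the atom N2 belongs to a three-membered ring made of two nitrogen atoms and the carbon C6. N2 carries the exocyclic nitrogen N4, which holds H4 and a terminal amino group. C6 carries the aldehyde group, whose carbon is C9 and whose oxygen is O3. When C6-N2 is lost the small ring opens, and the second ring nitrogen stays attached to both N2 and C6, so a chain results. The drawn product `N/[N:4]=[N:2]/N/[CH:6]=[CH:9]\[OH:3]` shows what happens to the remaining bonds: N2-N4 rises to a double bond, C9-C6 rises to a double bond, and C9-O3 drops to a single bond whose oxygen now bears H4. The aldehyde has become an enol, and the hydrazine end has become a nitrogen-nitrogen double bond within a chain of four nitrogen atoms.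

At the saddle point the reacting atoms form a ring of six atoms: H4, N4, N2, C6, C9 and O3. All geometries, the saddle point and the minima on both sides, were optimised at B3LYP-D3(BJ)/def2-SVP in the gas phase; each of the other levels is a single point on those geometries.

What remains open are questions of size. How high is the barrier for this hydrogen transfer with ring opening? What does each of the other levels make of the same saddle point? How much energy separates the two minima?

A convention comes before any energy: what follows is electronic energy at B3LYP-D3(BJ)/def2-SVP in the gas phase wherever nothing else is named, with each barrier counted from the minimum at the reactant end of the path. As for the barrier, with the saddle point and the minima on both sides kept as optimised at B3LYP-D3(BJ)/def2-SVP, the barrier in electronic energy above the minimum at the reactant end of the path in the gas phase comes to 2.4 kcal/mol at B3LYP-D3(BJ)/def2-SVP, 2.5 kcal/mol at B3LYP/def2-SVP, 9.3 kcal/mol at M06-2X/def2-TZVP and 7.9 kcal/mol at ωB97M-V/def2-TZVP.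

The reaction energies are taken in the same order of levels. The geometry's own level yields a reaction energy of -37.1 kcal/mol in electronic energy between the minima at the two ends of the path at B3LYP-D3(BJ)/def2-SVP in the gas phase. Leaving out the dispersion term gives a reaction energy of -38.1 kcal/mol in electronic energy between the minima at the two ends of the path at B3LYP/def2-SVP//B3LYP-D3(BJ)/def2-SVP in the gas phase. The next single point gives a reaction energy of -30.3 kcal/mol in electronic energy between the minima at the two ends of the path at M06-2X/def2-TZVP//B3LYP-D3(BJ)/def2-SVP in the gas phase. The fourth value is a reaction energy of -30.2 kcal/mol in electronic energy between the minima at the two ends of the path at ωB97M-V/def2-TZVP//B3LYP-D3(BJ)/def2-SVP in the gas phase.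

The shifts of the barrier against the geometry's own level come next, level by level. In electronic energy in the gas phase, the change from B3LYP-D3(BJ)/def2-SVP to B3LYP/def2-SVP//B3LYP-D3(BJ)/def2-SVP moves the barrier, counted from the minimum at the reactant end of the path, by 0.1 kcal/mol, which counts as about the same. In electronic energy in the gas phase, the change from B3LYP-D3(BJ)/def2-SVP to M06-2X/def2-TZVP//B3LYP-D3(BJ)/def2-SVP raises the barrier, counted from the minimum at the reactant end of the path, by 6.9 kcal/mol. In electronic energy in the gas phase, the change from B3LYP-D3(BJ)/def2-SVP to ωB97M-V/def2-TZVP//B3LYP-D3(BJ)/def2-SVP raises the barrier, counted from the minimum at the reactant end of the path, by 5.4 kcal/mol.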